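I start with the drawing: `Fc1cccc([C:6]2([C:3](=[O:5])[N-:2][Br:4])CC2)c1>>Fc1cccc([C:6]2([N:2]=[C:3]=[O:5])CC2)c1.[Br-:4]`. C6 sits in a three-membered ring and carries a fluorinated benzene ring. C6 also carries the carbonyl carbon C3. C3 holds O5 and N2. N2 bears the formal negative charge and holds Br4. On the right, N2 sits on C6, C3 stands between N2 and O5, and the bromine is a free ion.

As drawn, from left to right, this step is a Hofmann rearrangement of an N-haloamide anion to an isocyanate and a halide ion.

I list the changes. C6-N2 forms. C6-C3 breaks. N2-Br4 breaks. C3-N2 rises to a double bond.

Now the questions. How high is the barrier of this step? Which kind of energy do I quote it in? How far apart do the kinds lie? From which minimum do I count?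

I settle the convention now. Energies are given in electronic energy at ωB97M-V/def2-TZVP//B3LYP-D3(BJ)/ma-def2-SVP (with p functions on hydrogen) in a conductor-like polarizable continuum model of water and a barrier is counted from the reactant at its lowest located minimum, unless something else is named; the geometries were optimised in that medium too.

I begin with the bare electronic energy. For this saddle point the calculation gives a barrier that comes to 18.3 kcal/mol in electronic energy above the reactant at its lowest located minimum at ωB97M-V/def2-TZVP//B3LYP-D3(BJ)/ma-def2-SVP (with p functions on hydrogen) in a conductor-like polarizable continuum model of water.

I move to zero-point energy. The step then has a barrier that comes to 16.7 kcal/mol in electronic energy with zero-point energy above the reactant at its lowest located minimum at ωB97M-V/def2-TZVP//B3LYP-D3(BJ)/ma-def2-SVP (with p functions on hydrogen) in a conductor-like polarizable continuum model of water.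

Enthalpy is my next stop. Here I write down a barrier that comes to 16.9 kcal/mol in enthalpy above the reactant at its lowest located minimum at ωB97M-V/def2-TZVP//B3LYP-D3(BJ)/ma-def2-SVP (with p functions on hydrogen) in a conductor-like polarizable continuum model of water.

The free energy of activation is the difference in Gibbs free energy between the saddle point and the reactant, the quantity that enters the rate constant of the step. With harmonic modes, I have a barrier that comes to 16.3 kcal/mol in free energy (harmonic, 1 atm) above the reactant at its lowest located minimum at ωB97M-V/def2-TZVP//B3LYP-D3(BJ)/ma-def2-SVP (with p functions on hydrogen) in a conductor-like polarizable continuum model of water.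

The low modes come next. I treat them after Grimme and get a barrier that comes to 16.3 kcal/mol in free energy (low modes after Grimme, 1 atm) above the reactant at its lowest located minimum at ωB97M-V/def2-TZVP//B3LYP-D3(BJ)/ma-def2-SVP (with p functions on hydrogen) in a conductor-like polarizable continuum model of water.

Then the standard state. I change it and keep the harmonic modes, which leaves a barrier that comes to 16.3 kcal/mol in free energy (harmonic, 1 M) above the reactant at its lowest located minimum at ωB97M-V/def2-TZVP//B3LYP-D3(BJ)/ma-def2-SVP (with p functions on hydrogen) in a conductor-like polarizable continuum model of water.

I make both changes at once and note a barrier that comes to 16.3 kcal/mol in free energy (low modes after Grimme, 1 M) above the reactant at its lowest located minimum at ωB97M-V/def2-TZVP//B3LYP-D3(BJ)/ma-def2-SVP (with p functions on hydrogen) in a conductor-like polarizable continuum model of water.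

From where do I count? The reactant is one anion. Its lowest minimum has been my start so far. The end of the path offers a start of its own. From that minimum, I read a barrier that comes to 18.2 kcal/mol in electronic energy above the minimum at the reactant end of the path at ωB97M-V/def2-TZVP//B3LYP-D3(BJ)/ma-def2-SVP (with p functions on hydrogen) in a conductor-like polarizable continuum model of water.

Now I look at where the step leads.

The step has a reaction energy that comes to -42.1 kcal/mol in electronic energy between the minima at the two ends of the path at B3LYP-D3(BJ)/ma-def2-SVP (with p functions on hydrogen) in a conductor-like polarizable continuum model of water.

The step also has a reaction energy that comes to -39.3 kcal/mol in electronic energy between the minima at the two ends of the path at ωB97M-V/def2-TZVP//B3LYP-D3(BJ)/ma-def2-SVP (with p functions on hydrogen) in a conductor-like polarizable continuum model of water.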